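I start with the bonds of this step: `CCc1ccc2c(c1)c(=O)c([C:6](CCC(C)C)=[O:4])c[nH:2]2.[IrH+:7]1<-2<-3<-4<-5(<-[NH2:5]CC[N:9]1S(C)(=O)=[O:3])<-[c]1(C)[c]5([c]4(C)[c-]3([c]12C)C)C>>CCc1ccc2c(c1)c(=O)c([C@H:6](CCC(C)C)[OH:4])c[nH:2]2.[Ir+:7]1<-2<-3<-4<-5([N:9](CC[NH:5]1)S(=O)(=[O:3])C)<-[c]1([c-]5([c]2([c]3([c]14C)C)C)C)C`. By the drawing, C6-H7 and O4-H5 form while Ir7-H7 and N5-H5 break. The drawing shows a transfer of two hydrogens, one from iridium and one from nitrogen, to a carbonyl group. I find H7 on Ir7 and H5 on N5. The source of structures and energies is a neural network potential, OrbMol v2. In the starting complex Ir7 carries pentamethylcyclopentadienyl and a mesylated ethylenediamine. This is a single step of the cycle, from a complex taken as already formed. The charges drawn on the metal and on its ring cancel, and the complex is neutral. The two molecules form one complex at the start and at the end.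

The forecaster saw the drawing, the kind of step, the method and a note on the starting form, and no number. The forecaster took the pentamethylcyclopentadienyl ring as a strong donor that made the hydride on Ir7 electron-rich, while the mesyl group on N9 drew density off the metal and made the proton on N5 more acidic. It pictured that proton held to O4 by a hydrogen bond, with the partners already a pre-organised pair at the start. It judged C6 a poor acceptor, as the ring nitrogen pushed electrons through the enaminone ring toward O4, and it placed the barrier somewhat above that of an ordinary aryl ketone. It held that reduction gave up this conjugation and penalised the end, while a new hydrogen bond from the hydroxyl and donation from the nitrogens to the metal paid some of that back, leaving the step a little uphill. It judged that the hydride led and the proton lagged in one asynchronous concerted event. An uphill step, it reasoned, put the saddle point somewhat late, with the Ir7-H7 bond stretched past its normal length.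

I turn to the calculation. OrbMol v2 was fitted to ωB97M-V/def2-TZVPD, and a small network taught at that level on similar steps corrected its electronic energies. I take the energies first. Values are gas-phase electronic energy, counted from the starting form. The path passes through a saddle point 27.5 kcal/mol above the start. A single arrangement and conformer of the partners was followed, and a lower one is not ruled out. For the barrier the forecast came to 10.5 kcal/mol, 17.0 kcal/mol too low. The end lies 8.1 kcal/mol above the start. From there I read a return barrier of 19.4 kcal/mol. The guess of 3.5 kcal/mol for end minus start was 4.6 kcal/mol too low. Zero-point energy is missing from the electronic energies, and a hydrogen moves in this step.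

Now I follow the hydride. Ir7-H7 moves from 1.58 Å at the start to 1.87 Å at the saddle point. The forecast of 1.75 Å for Ir7-H7 at the saddle point ended up 0.12 Å too short. C6-H7 is 1.24 Å in the transition state and 1.10 Å at the end. For C6-H7 at the saddle the forecast was 1.48 Å, 0.24 Å too long. The hydride still bridges metal and carbon at the saddle point, nearer to carbon, while the proton is on the move. The angle Ir7-H7-C6 measures 153° in the transition structure.

Then I follow the proton. N5-H5 goes from 1.03 Å at the start to 1.17 Å in the transition state. No length is given for O4-H5 at the saddle, where the method is less certain. At the end O4-H5 measures 0.98 Å. At the saddle point the angle N5-H5-O4 comes to 165°.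

I check the acceptor and the metal too. At the start O4-C6 is 1.23 Å, at the saddle point 1.33 Å, at the end 1.42 Å. Ir7-N5 is 2.14 Å at the start, 2.10 Å at the saddle point and 1.97 Å at the end. Ir7-N9 is 2.14 Å at the start, 2.10 Å in the transition structure and 2.03 Å at the end. Last I look from the ring nitrogen to the mesyl group. The distance H2···O3 is 3.1 Å in the transition structure, against 1.9 Å at the start and 2.1 Å at the end.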